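The bonds to be made and broken can be read off by their atom labels in `[CH3:3][OH:6].C/[N:5]=[CH:2]/CC1CCCC1>>[CH2:3]=[O:6].C[NH:5][CH2:2]CC1CCCC1`. As drawn, from left to right, this step is an uncatalysed transfer of two hydrogens from an alcohol to an imine. H3-C2 forms and H6-N5 forms. H3-C3 breaks and O6-H6 breaks. H3 passes from C3 to C2, and H6 passes from O6 to N5.

Left side, the hydrogen source: `[CH3:3][OH:6]` is methanol. C3 carries three hydrogens, H3 among them, plus O6, and O6 has only C3 and H6 as neighbours. Left side, the hydrogen receiver: `C/[N:5]=[CH:2]/CC1CCCC1` is the imine. N5 is double-bonded to C2 and carries a methyl group. C2 carries one hydrogen and a methylene group, and that methylene links it to a cyclopentane ring of five carbons.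

Right side: `[CH2:3]=[O:6]` is formaldehyde. C3 has two hydrogens here, O6 has none, and C3-O6 rises to a double bond. The other product, `C[NH:5][CH2:2]CC1CCCC1`, is an amine. C2-N5 drops to a single bond, N5 bears the former H6 beside its methyl group, and C2 is now a methylene carbon with the former H3 as its second hydrogen.

All energies are electronic energies in the gas phase; both levels are run on one set of geometries, from B3LYP-D3(BJ)/def2-SVP; a reaction energy is the difference between the separate, relaxed molecules of the two sides. This step's reaction energy is 2.6 kcal/mol at M06-2X/def2-TZVP and 1.4 kcal/mol at ωB97M-V/def2-TZVP, a shift of -1.2 kcal/mol. Among the 168 steps counted for this class, the shift has its median at -1.2 kcal/mol; -1.6 kcal/mol to -0.9 kcal/mol holds eight of ten; this step, one of those counted, lies inside that span. On a further step of the class, the reaction energy at ωB97M-V/def2-TZVP is estimated as the one at M06-2X/def2-TZVP less 1.2 kcal/mol, with a margin of 0.4 kcal/mol, as far as that span reaches from the median; such a margin covers the move from one level to the other and says nothing of the error left at the second. Worked on this step, 2.6 kcal/mol less 1.2 kcal/mol makes 1.4 kcal/mol: the value at ωB97M-V/def2-TZVP, to the tenth.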